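The vinyl member and the methyl member, as drawn: `C=C/[CH:9]=[N+:4](/C)[O-:3].COC(=O)C[C:8]#[CH:7]>>C=C[C@H:9]1[N:4](C)[O:3][CH:7]=[C:8]1CC(=O)OC` and `C/[CH:9]=[N+:4](/C)[O-:3].COC(=O)C[C:8]#[CH:7]>>COC(=O)C[C:8]1=[CH:7][O:3][N:4](C)[C@H:9]1C`.

The two reactions drawn here belong to one class: read from left to right, each is a 1,3-dipolar cycloaddition of a nitrone to an alkyne.

One thing differs between the two drawings: the group on C9 of the nitrone is a vinyl group in the vinyl member and a methyl group in the methyl member. C9 gains a bond in the cycloaddition, which puts the changed group directly on a reacting atom. Everything else is shared. Each nitrone has C9 double-bonded to N4, with one hydrogen on C9, a methyl group on N4, and O3 attached to N4; N4 carries the positive charge and O3 the negative one. The alkyne partner is the same molecule in both: a terminal alkyne, with C7 as the end carbon and its hydrogen, and C8 carrying a methylene that leads to a methyl ester. Two bonds form, C9-C8 and O3-C7. No bond is drawn as breaking. C9-N4 drops to a single bond. C8-C7, triple in the alkyne, is a double bond in the product. Each product is a neutral five-membered ring of O3, N4, C9, C8 and C7, with the ester side chain on C8 and the methyl group on N4. C9 is now saturated and keeps the vinyl group in the vinyl member's product and the methyl group in the methyl member's.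

Both members' barriers are counted from the separated molecules; both levels use one set of geometries, optimised at B3LYP-D3(BJ)/def2-SVP; the kind of energy and the medium stay the same throughout: electronic energy, in the gas phase; which barrier is the lower is said only for gaps over 1.0 kcal/mol.

For the vinyl member the barrier at B3LYP-D3(BJ)/def2-SVP is 7.4 kcal/mol, for the methyl member it is 7.6 kcal/mol: 0.2 kcal/mol apart, and so too close to call.

At ωB97M-V/def2-TZVP, the vinyl member has a barrier of 11.8 kcal/mol and the methyl member one of 13.2 kcal/mol; between the two lies a gap of 1.4 kcal/mol, the vinyl member being the lower.

The vinyl member's barrier moves by +4.4 kcal/mol from B3LYP-D3(BJ)/def2-SVP to ωB97M-V/def2-TZVP, the methyl member's by +5.6 kcal/mol; the gap, the methyl member's barrier less the vinyl member's, goes from +0.2 kcal/mol to +1.4 kcal/mol: a move of 1.2 kcal/mol.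

For the 430 pairs counted in this class, which 410 reactions make up, the same change of level moves a barrier by 4.8 kcal/mol in the median and a pair's gap by 0.5 kcal/mol, sizes without sign; eight of ten gaps move by 0.9 kcal/mol or less; the order that is called at B3LYP-D3(BJ)/def2-SVP, in 282 pairs, stands at ωB97M-V/def2-TZVP in 232, is turned round in 1 and is too close to call in 49; this pair is one of those counted.

Should a further pair of this class come up, the gap at B3LYP-D3(BJ)/def2-SVP stands for the gap at ωB97M-V/def2-TZVP, give or take 0.9 kcal/mol in eight cases of ten; against a gap's 0.5 kcal/mol, a barrier's own median move is 4.8 kcal/mol: twice as much or more; the 0.9 kcal/mol comes from the spread of the gaps' moves and says nothing of the error of either level.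

For this pair the gap's move is 1.2 kcal/mol: beyond the 0.9 kcal/mol that covers eight cases of ten; the order of the two is too close to call at B3LYP-D3(BJ)/def2-SVP and called at ωB97M-V/def2-TZVP, with the vinyl member the lower.

How often such an estimate holds was counted on some computed cases of the class; for further cases it may hold less often.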